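Start with the drawing, and read off for yourselves the groups on and next to the reacting atoms: `C=C[N@+:3]1(C)[CH-:1][C@@H:2]1C(=O)O>>C=C[N:3](C)/[CH:1]=[CH:2]/C(=O)O`. This step is classed by the bonds that change in it: a carbon-nitrogen bond breaks and a carbon-carbon single bond becomes a double bond; the other members are steps that start from one molecule, taken from a public data set and computed anew, that share this pattern. In the steps of one class the same bonds change and the same ones share an atom; the members have at most 10 non-hydrogen atoms.

What do you find on N3? A vinyl group and a methyl group, and the atom carries a formal positive charge. N3 is also a member of a three-membered ring, closed by C1 and C2. What about C1? It bears one hydrogen and a formal negative charge, and it is bonded directly to the positive N3. And C2? It bears one hydrogen and a carboxylic acid group. Which bond has to go? N3-C2 breaks, and the ring opens. What is new in the product? It is an open chain with no formal charges, and C1-C2 rises to a double bond, drawn trans. C1 now bears N3 and one hydrogen, C2 bears the carboxylic acid group and one hydrogen, and N3 is a neutral nitrogen with three carbon substituents. Where the reactant is drawn with defined stereocentres at N3 and C2, the product has the geometry of that double bond.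

The geometries come from B3LYP-D3(BJ)/def2-SVP; the barriers, electronic energies in the gas phase, count from the minimum at the reactant end of the path. 9.9 kcal/mol at B3LYP-D3(BJ)/def2-SVP, 14.3 kcal/mol at ωB97M-V/def2-TZVP: this step's barrier moves by +4.4 kcal/mol between the two. Of its class 87 steps are computed alike: for them that move has a median of +2.2 kcal/mol, and eight of ten lie between +0.6 kcal/mol and +4.3 kcal/mol: this step lies over the upper end of that span. For a next step computed alike expect the barrier at ωB97M-V/def2-TZVP within 2.1 kcal/mol of its barrier at B3LYP-D3(BJ)/def2-SVP plus the class's median: eight of ten or more of the counted steps lay inside. Two distances for this step: 4.4 kcal/mol between its barriers at B3LYP-D3(BJ)/def2-SVP and at ωB97M-V/def2-TZVP as they stand, 2.2 kcal/mol once the median is added (12.1 kcal/mol): the latter is outside the allowance. This step belongs to the 87 steps counted.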